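On the left of `C[C:8](=[O:3])[SiH2:7]c1cccnc1>>C[C:8][O:3][SiH2:7]c1cccnc1`, the carbonyl carbon C8 carries a methyl group, is double-bonded to the oxygen O3 and has the silicon atom Si7 as its third neighbour. As drawn, from left to right, this step is a 1,2-shift of silicon from carbon to oxygen in an acylsilane.

Si7 carries four substituents as drawn: C8, two hydrogens and a pyridine ring. The ring is six-membered, with one nitrogen among its atoms. Silicon is attached at the ring's third position, so one ring carbon stands between the attachment carbon and the nitrogen. The nitrogen lies outside the bonds that change, as do the two hydrogens on Si7 and the methyl group on C8. O3 is terminal in the reactant: C8 is its one neighbour, and it carries no hydrogen. The molecule is neutral, and no atom in it is drawn with a formal charge. The three reacting atoms are linked in the order O3, C8, Si7, and Si7 and O3 share no bond.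

Three bonds change in this step. The Si7-C8 bond breaks. The Si7-O3 bond forms. C8-O3 drops to a single bond. In the product, O3 bridges C8 and Si7, and Si7 bears O3 where it bore C8. C8 now has two neighbours, the methyl carbon and O3, and is drawn as a neutral carbene carbon.

Barriers from the reactant at its lowest located minimum, in electronic energy, in the gas phase, on geometries optimised at B3LYP-D3(BJ)/def2-SVP. -3.7 kcal/mol: by so much this step's barrier moves from B3LYP-D3(BJ)/def2-SVP, 35.2 kcal/mol, to B3LYP-D3(BJ)/def2-TZVP, 31.5 kcal/mol. That move has a median of -3.6 kcal/mol in its class (43 steps computed alike) and runs from -3.9 kcal/mol to -3.2 kcal/mol in eight of ten: this step lies inside that span. Add the class's median to a barrier at B3LYP-D3(BJ)/def2-SVP: in eight of ten or more of these steps the sum lay within 0.4 kcal/mol of the barrier at B3LYP-D3(BJ)/def2-TZVP; on a next step of the class allow for as much. For this step the sum is 31.6 kcal/mol and the barrier at B3LYP-D3(BJ)/def2-TZVP 31.5 kcal/mol: 0.1 kcal/mol apart, within the allowance; without the median added the miss is 3.7 kcal/mol; this step is itself among the 43 steps counted.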